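`[H]/[N:8]=[C:9](\C)[CH2:6][CH:7](O)[OH:5]`

The C6-C7 bond of `[H]/N=C(\C)CC(O)O` is the carbon-carbon bond that breaks in the opening step. To a synthetic chemist's eye this molecule is an imine with a geminal diol hanging off its side chain. With labels it is `[H]/[N:8]=[C:9](\C)[CH2:6][CH:7](O)[OH:5]`. Read it atom by atom. N8 is the imine nitrogen, doubly bonded to C9. C9 carries a methyl group and the methylene carbon C6. C6 is tied to C7, and C7 carries one hydrogen and two hydroxyl groups, one of which is O5 with its hydrogen H5. Now count round from H5: O5, C7, C6, C9, N8. That is a loop of six atoms, with a hydroxyl hydrogen at one tip and the imine nitrogen at the other. What does the step do with that loop? In step 1 N8-H5 forms and H5-O5 and C6-C7 break.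

With C6-C7 broken there are two molecules where there was one. The piece that holds C7 is formic acid, `[O:5]=[CH:7]O`. In it C7 keeps its unlabelled hydroxyl group, and C7-O5 rises to a double bond. The piece that holds C6 is an enamine, `[CH2:6]=[C:9](C)[NH2:8]`. In it N8 bears the former H5 as part of an amino group. C9-N8 drops to a single bond, and C9-C6 rises to a double bond, which leaves C6 as a terminal methylene carbon.

How far has each of these bonds come at the saddle point? A word on the measures: bond orders are Wiberg bond orders in the IAO basis and charges are IAO charges, at B3LYP-D3(BJ)/def2-SVP on the data set's geometries. The reacting atoms form a ring of six atoms there, and the calculation finds a bond order of 0.69 for N8-H5 at the saddle point of step 1 and a bond order of 0.20 for H5-O5. The carbon-carbon bond that opened this text shows a bond order of 0.64 for C6-C7. Around the remaining sides of the ring come a bond order of 1.37 for C7-O5, a bond order of 1.22 for C9-C6 and a bond order of 1.51 for C9-N8. The distances in this picture are 1.09 Å for N8-H5 and 1.54 Å for H5-O5 and 1.80 Å for C6-C7.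

How high does that saddle point stand? A barrier counts from the side before its step, each molecule optimised on its own, and stands, like every energy here, at B3LYP-D3/TZVP in the gas phase; all are electronic energies, without zero-point or thermal corrections. Energies: the RGD1 data set's own, at B3LYP-D3/TZVP; bond orders and charges: ours, at B3LYP-D3(BJ)/def2-SVP on its geometries; the set tied each saddle point to its reaction by a trained classifier and reports no path followed from any of them at a DFT level. The computed result is a barrier of 21.0 kcal/mol for step 1. Beside it stands a reaction energy of 4.7 kcal/mol for step 1.

Now the two fragments are brought to each other in a new way. Which of several like atoms carries a label into the next step is our convention, no finding; otherwise an atom keeps its label throughout. The enamine has its double bond between C9 and C6; formic acid has its double bond between C7 and O5. That makes four atoms, two from each partner. Which atom of one partner is joined to which atom of its counterpart? In step 2 C9-C7 and C6-O5 form.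

The result is `CC1(N)COC1O`, with labels `C[C:9]1([NH2:8])[CH:7](O)[O:5][CH2:6]1`. It is a four-membered ring that holds one oxygen. In this product C9 carries the methyl group, the amino group and its two ring neighbours, C7 and C6. C7 keeps its hydroxyl group and its hydrogen. O5 bridges C7 and the methylene carbon C6. C9-C6 drops to a single bond, and C7-O5 drops to a single bond as well. The methyl group and the amino group on C9 are bystanders in this step as drawn.

At the saddle point the reacting atoms form a ring of four atoms. Which of the two new bonds has come further there? In the optimised structure there is a bond order of 0.45 for C9-C7 at the saddle point of step 2 and a bond order of 0.35 for C6-O5. The remaining two sides of the ring show a bond order of 1.23 for C9-C6 and a bond order of 1.23 for C7-O5. The distances are 1.92 Å for C9-C7 and 2.01 Å for C6-O5. And what does this ring closure cost? The answer is a barrier of 61.4 kcal/mol for step 2. In the opposite direction there is a reverse barrier of 49.7 kcal/mol for step 2. The step itself has a reaction energy of 11.7 kcal/mol for step 2. From the first structure to the last, by the labels: N8-H5, C9-C7 and C6-O5 are there at the end and were not at the start; H5-O5 and C6-C7 were there at the start and are not at the end.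

What does the energy profile look like when the two steps are laid end to end? No number here says that a molecule would take this road. Each step stands in the data set as an entry of its own, and we have laid them end to end: one entry's product side is the next entry's reactant side, and its energies in the two entries agree within 0.05 kcal/mol. With the steps joined we have the products of step 1 lying 4.7 kcal/mol above the starting molecule. On the size of the barriers: the largest barrier is step 2's, 61.4 kcal/mol; the largest rise, 66.1 kcal/mol, runs from the starting molecule to step 2's saddle point; both end at that saddle point: judged by electronic energy, no step of this chain is called the slowest. For the pair of fragments in the middle of the chain: from the products of step 1 it is 16.3 kcal/mol back over step 1's saddle point and 61.4 kcal/mol on over step 2's: the way back is the lower one. Over the whole road, the largest rise from a point of this chain to a later saddle point is 66.1 kcal/mol, from the starting molecule to the saddle point of step 2. For the ring compound that closes it: this chain ends 16.4 kcal/mol above the starting molecule. The bookkeeping for the ring closure: step 2's barrier, 61.4 kcal/mol, is counted from the products of step 1, which lie 4.7 kcal/mol above the starting molecule: so the saddle point of step 2 lies 66.1 kcal/mol above the starting molecule. And for the top of this road: no point of this chain lies higher than the saddle point of step 2, 66.1 kcal/mol above the starting molecule.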